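The bonds to be made and broken are named by the labels of `[H]/N=[C:8](/C)[NH2:2].C[CH2:4]C>>[H]/N=[C:8](/C)[CH:4](C)C.[NH3:2]`: C4-C8 and H4-N2 form, C4-H4 and C8-N2 break. The steps classed with this one are steps that start from two molecules, taken from a public data set and computed anew; they share one pattern of bonds with it: a carbon-carbon bond forms, a hydrogen-nitrogen bond forms, a carbon-hydrogen bond breaks and a carbon-nitrogen bond breaks. In the steps of one class the same bonds change and the same ones share an atom; the members have at most 10 non-hydrogen atoms. One molecule, `[H]/N=[C:8](/C)[NH2:2]`, is acetamidine: C8 carries a methyl group, a double bond to an imine nitrogen that bears one hydrogen, and a single bond to N2, the nitrogen of an amino group. The other molecule, `C[CH2:4]C`, is propane; the reacting carbon C4 is its central methylene carbon, with a methyl group on either side, and H4 is one of its two hydrogens. Neither molecule carries a formal charge, and no ring is drawn in either. H4 passes from C4 to N2, and C4 takes the place of N2 on C8. At the saddle point the reacting atoms C4, H4, N2 and C8 form a ring of four atoms. The products are `[H]/N=[C:8](/C)[CH:4](C)C`, in which the new C4-C8 bond places an isopropyl group on C8 and C4 bears two methyl groups and one hydrogen, and ammonia, `[NH3:2]`, in which N2 bears the former H4 as its third hydrogen. On geometries from B3LYP-D3(BJ)/def2-SVP throughout: electronic energies in the gas phase, with barriers from the separated molecules. This step's barrier is 86.4 kcal/mol at M06-2X/def2-TZVP and 87.0 kcal/mol at ωB97M-V/def2-TZVP: it moves by +0.6 kcal/mol. That move has a median of 0.0 kcal/mol in its class (130 steps computed alike) and runs from -0.9 kcal/mol to +0.5 kcal/mol in eight of ten: this step lies over the upper end of that span. The class's median move is small, 0.0 kcal/mol, so it is the allowance that counts; for a next step of this class computed alike, add the class's median to its barrier at M06-2X/def2-TZVP and allow 0.9 kcal/mol either way for the barrier at ωB97M-V/def2-TZVP: it held in eight of ten or more of these steps. This step's own barriers, 86.4 kcal/mol at M06-2X/def2-TZVP and 87.0 kcal/mol at ωB97M-V/def2-TZVP, differ by 0.6 kcal/mol; once the median is added the distance is 0.6 kcal/mol (the sum: 86.4 kcal/mol): within the allowance; the allowance is the longer of the span's two sides from the median, so a step beyond the end nearer the median can still lie within the allowance. This step is one of the 130 steps counted.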